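What can be read off the drawing alone? `[N-:8]=[N+:1]=[O:6]` is a chain of three atoms, N8, N1 and O6, with nothing attached at either end. `CC(=O)OCC[C:2]#[CH:4]` has a triple bond between C2 and C4. C4 carries a hydrogen, while C2 carries two methylene units and then the ester group. Each partner has two different ends, and that makes a fork.

One way of joining them is drawn as `[N-:8]=[N+:1]=[O:6].CC(=O)OCC[C:2]#[CH:4]>>CC(=O)OCC[c:2]1[o:6][n:1][n:8][cH:4]1`. There O6-C2 and N8-C4 form, the product is `CC(=O)OCC[c:2]1[cH:4][n:8][n:1][o:6]1`, and the path goes by the name substituted carbon at oxygen. The other way, substituted carbon at nitrogen, forms O6-C4 and N8-C2 and gives `CC(=O)OCC[c:2]1[cH:4][o:6][n:1][n:8]1`. In both products the same five atoms make up the ring, O6, N1, N8, C2 and C4, and the chain stands beside oxygen in one and beside nitrogen in the other.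

Which way should the pair go? The forecaster reasoned that the alkyl chain on C2 would place the larger coefficient of the filled pi system on C4. It reasoned that the empty orbital of the other partner would be concentrated on N8. The forecaster argued that the strongest interaction should come where N8 meets C4. It judged that the chain should stay away from the compact nitrogen end. The forecaster expected that the substituted carbon at oxygen path would have the lower barrier.

The setting, unless another is named: electronic energy, ωB97M-V/def2-TZVP//B3LYP-D3(BJ)/def2-SVP, the gas phase, with a barrier measured from the separated molecules. The blind forecast that the substituted carbon at oxygen path would have the lower barrier does not hold: the barrier in electronic energy above the separated molecules at ωB97M-V/def2-TZVP//B3LYP-D3(BJ)/def2-SVP in the gas phase on the substituted carbon at oxygen path, 28.1 kcal/mol, and that on the substituted carbon at nitrogen path, 29.0 kcal/mol, are about the same.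

What do the two saddle points look like? At both of them the reacting atoms form a ring of five atoms. In the calculation, one has lengths of 2.17 Å for O6-C2 and 2.02 Å for N8-C4 at the transition state of the substituted carbon at oxygen path. The other has lengths of 2.10 Å for O6-C4 and 2.04 Å for N8-C2 at the transition state of the substituted carbon at nitrogen path.

How far along the path do these structures stand? Charges are IAO charges and bond orders are Wiberg bond orders in the IAO basis, at B3LYP-D3(BJ)/def2-SVP. The transition state is early in both paths.

A sceptic still wants the gap between the two barriers spelled out. The barrier in electronic energy above the separated molecules at ωB97M-V/def2-TZVP//B3LYP-D3(BJ)/def2-SVP in the gas phase of the substituted carbon at nitrogen path and that of the substituted carbon at oxygen path lie 0.9 kcal/mol apart, which counts as about the same. The substituted carbon at oxygen path and the substituted carbon at nitrogen path lie too close to name a winner.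

Do the atoms themselves tell the two saddle points apart? Start with the nitrogen end: the charge on N8 at the transition state of the substituted carbon at oxygen path, -0.15 e, and that at the transition state of the substituted carbon at nitrogen path, -0.16 e, are about the same. At the oxygen, the calculation has a charge of -0.29 e on O6 at the transition state of the substituted carbon at oxygen path, beside a charge of -0.27 e on O6 at the transition state of the substituted carbon at nitrogen path. C2, the carbon that bears the chain, shows a charge of 0.03 e on C2 at the transition state of the substituted carbon at oxygen path, beside a charge of -0.02 e on C2 at the transition state of the substituted carbon at nitrogen path. C4, the carbon that bears the hydrogen, shows a charge of -0.21 e on C4 at the transition state of the substituted carbon at oxygen path, beside a charge of -0.17 e on C4 at the transition state of the substituted carbon at nitrogen path.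

What about the two ends of the paths, the ring products? The reaction energy in electronic energy between the separate, relaxed molecules of the two sides at ωB97M-V/def2-TZVP//B3LYP-D3(BJ)/def2-SVP in the gas phase on the substituted carbon at oxygen path, -46.5 kcal/mol, and that on the substituted carbon at nitrogen path, -45.6 kcal/mol, are about the same.

One check remains: what do the barriers come to with the method used for the geometries? The barrier in electronic energy above the separated molecules at B3LYP-D3(BJ)/def2-SVP in the gas phase on the substituted carbon at oxygen path, 22.5 kcal/mol, and that on the substituted carbon at nitrogen path, 23.5 kcal/mol, are about the same.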